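`C[S@@+:5]([CH2:8][CH:9]=[CH2:2])[CH-:3]c1cccc(C#N)c1>>C[S:5][C@@H:3](c1cccc(C#N)c1)[CH2:2][CH:9]=[CH2:8]`

`CN(C)C(=O)[CH-:3][S@+:5](C)[CH2:8][CH:9]=[CH2:2]>>CN(C)C(=O)[C@H:3]([CH2:2][CH:9]=[CH2:8])[S:5]C`

The two reactions shown share their class: either one, taken from left to right as drawn, is a [2,3]-sigmatropic rearrangement of an allylic sulfonium or ammonium ylide.

The 3-cyanophenyl member and the dimethylcarbamoyl member share the same five labelled atoms, S5, C3, C8, C9 and C2, and the same change among them. On the left-hand side of each stands a sulfonium ylide: S5 carries the plus charge and bears a methyl group, the allyl chain of C8, C9 and C2 through C8, and C3, which carries the minus charge and one hydrogen. C2 is the end carbon of the chain's double bond. On the right-hand side stands a neutral thioether: S5 bears the methyl group and C3, and C3 also bears the allyl chain, now through C2. The right-hand side has the new bond C2-C3, and C8-S5 is gone. Inside the chain, C2-C9 drops to a single bond and C9-C8 rises to a double bond, which leaves C8 as the end carbon. The one group that differs between the members sits on C3, an atom whose bonds change, on both sides of the arrow. In the 3-cyanophenyl member it is a benzene ring joined to C3 through a ring carbon, with the cyano group at the meta position. In the dimethylcarbamoyl member it is a carbonyl carbon joined directly to C3, bearing a nitrogen with two methyl groups.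

Right-hand side less left-hand side, taken between the reactant and the product, each at its lowest located minimum: that is either member's reaction energy; two reaction energies within 1.0 kcal/mol of each other are too close to call; otherwise the more negative one is named as the lower; what is compared throughout is the electronic reaction energy in the gas phase; the same structures, those optimised at B3LYP-D3(BJ)/def2-SVP, are used at both levels. The 3-cyanophenyl member has a reaction energy of -47.3 kcal/mol at B3LYP/def2-SVP, the dimethylcarbamoyl member one of -39.7 kcal/mol; the 3-cyanophenyl member's reaction energy is the lower of the two, by 7.6 kcal/mol. At B3LYP-D3(BJ)/def2-SVP the 3-cyanophenyl member shows a reaction energy of -47.7 kcal/mol, the dimethylcarbamoyl member one of -39.0 kcal/mol; the two differ by 8.7 kcal/mol, with the 3-cyanophenyl member the lower. Run the dimethylcarbamoyl member's reaction forwards and the 3-cyanophenyl member's backwards, on paper: the energy of that exchange is the dimethylcarbamoyl member's reaction energy less the 3-cyanophenyl member's. The shifts from B3LYP/def2-SVP to B3LYP-D3(BJ)/def2-SVP are -0.4 kcal/mol (the 3-cyanophenyl member) and +0.7 kcal/mol (the dimethylcarbamoyl member); with its sign, the difference is +7.6 kcal/mol before and +8.7 kcal/mol after the change, 1.1 kcal/mol apart. Within the class (32 counted pairs from 41 reactions), by size, reaction energies shift by 1.1 kcal/mol in the median and differences change by 0.7 kcal/mol; eight in ten differences change by no more than 1.2 kcal/mol; 16 pairs can be ranked at B3LYP/def2-SVP, and at B3LYP-D3(BJ)/def2-SVP the ranking is unchanged in 10, reversed in none and lost, as too close, in 6; this pair is one of the pairs counted for the class. Given a further pair from this class, the difference at B3LYP/def2-SVP is kept as the estimate at B3LYP-D3(BJ)/def2-SVP, with 1.2 kcal/mol either way covering eight cases out of ten; the lower member stays the lower in 10 of 16 pairs that can be ranked; for a single reaction energy the median shift is 1.1 kcal/mol: above a difference's 0.7 kcal/mol, yet under twice that; the 1.2 kcal/mol reflects how the differences scatter, not how accurate either level is. The rule, applied to this pair, misses by 1.1 kcal/mol, within the 1.2 kcal/mol allowed; and the 3-cyanophenyl member keeps the lower reaction energy from B3LYP/def2-SVP to B3LYP-D3(BJ)/def2-SVP.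

How often such an estimate holds was counted on some computed cases of the class; for further cases it may hold less often.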